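`CC(C)[C:2]#[N+:10][CH-:7][C:1](C)=[C:9](C)[CH3:3]`

How far has H3 travelled from C3 towards C2 at the top of this step, and what does the trip cost? Let us put the reaction on the board: `CC(C)[C:2]#[N+:10][CH-:7][C:1](C)=[C:9](C)[CH3:3]>>CC(C)/[CH:2]=[N:10]/[CH:7]=[C:1](/C)[C:9](C)=[CH2:3]`. As drawn, from left to right, this step is a [1,6] shift of hydrogen from a methyl group, cis to the dipole on the far carbon of the vinyl group, to the nitrile carbon of a C-vinyl nitrile ylide, giving a 2-azatriene.

We start on the left. C2 is the nitrile carbon and carries an isopropyl group. N10 bears the formal positive charge, and C7 beside it bears the formal negative charge. C7 is joined to C1, which holds a methyl group and is double-bonded to C9. C9 holds a methyl group of its own and also C3, the methyl carbon that carries H3. Tracing the atoms from the donating end, we pass C3, C9, C1, C7, N10 and arrive at C2.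

What has to change? One bond forms, H3-C2, and one breaks, H3-C3. In the drawing on the right, C3-C9 rises to a double bond, C1-C7 rises to a double bond, C9-C1 drops to a single bond and C2-N10 drops from a triple to a double bond, and the formal charges are gone. Three questions stand open for us: where is H3 at the saddle point, how far has each bond come, and how much does the passage cost?

We take the geometry now. For the ends of the path, the calculation has an H3-C3 distance of 1.11 Å at the reactant end of the path and an H3-C2 distance of 1.11 Å at the product end of the path. Between them, the optimised saddle point has lengths of 1.45 Å for H3-C2 and 1.29 Å for H3-C3 at the transition state.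

Next we turn to bond orders. By bond order is meant the Wiberg bond order in the IAO basis, by charge the IAO charge, at B3LYP-D3(BJ)/def2-SVP. Which of the two bonds to H3 has come further? We read H3-C2 with a bond order of 0.38 at the transition state and H3-C3 with a bond order of 0.55. As shares of the whole change, H3-C2 stands at 40% of its change in bond order, and H3-C3 stands at 42% of its change in bond order. At the transition state, H3-C3 and H3-C2 are about equally far along.

And the chain of atoms between C3 and C2? Here the calculation finds C3-C9 with a bond order of 1.24 at the transition state, C1-C7 with a bond order of 1.29 and C9-C1 with a bond order of 1.48. At the nitrogen we see C7-N10 with a bond order of 1.41.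

Where does this point lie between reactant and product? The saddle point is central, and along the path the bonds change in one stage.

Now for the cost. Energies are given in free energy (harmonic, 1 M) at ωB97M-V/def2-TZVP//B3LYP-D3(BJ)/def2-SVP in the gas phase and a barrier is counted from the reactant at its lowest located minimum, unless something else is named. For the passage of H3, the calculation gives a barrier of 15.5 kcal/mol in free energy (harmonic, 1 M) above the reactant at its lowest located minimum at ωB97M-V/def2-TZVP//B3LYP-D3(BJ)/def2-SVP in the gas phase.

Where does the step end? The product stands at the close of the path, with a reaction energy of -23.2 kcal/mol in free energy (harmonic, 1 M) between the reactant and the product, each at its lowest located minimum at ωB97M-V/def2-TZVP//B3LYP-D3(BJ)/def2-SVP in the gas phase.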